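Two bonds have to break in `O=[c:1]1[o:4][c:2](C(F)(F)F)[n:7][n:9]1C1CC1>>O=[C:1]=[O:4].FC(F)(F)[C:2]#[N+:7][N-:9]C1CC1`, C2-O4 and N9-C1, and none is drawn as forming. Both belong to the five-membered ring of the reactant, whose members are C1, O4, C2, N7 and N9. C1 carries the exocyclic oxygen and departs with O4 as carbon dioxide. C2 keeps the trifluoromethyl group and N9 keeps the cyclopropyl group. On the right side, C2 and N7 are joined by a triple bond, with a positive formal charge on N7 and a negative one on N9. The step drawn here, read from left to right, is a loss of carbon dioxide from a 1,3,4-oxadiazol-2(3H)-one to a nitrile imine.

The saddle point and the minima on both sides were optimised at B3LYP-D3(BJ)/def2-SVP in gas phase; each other level named below is a single point on those structures. How high does the saddle point stand at each level? How far does each value lie from the one at the level of the geometry?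

Unless something else is named, barriers are counted from the reactant at its lowest located minimum and given in electronic energy, in the gas phase, at B3LYP-D3(BJ)/def2-SVP. On that footing the calculation finds a barrier that comes to 60.4 kcal/mol above the reactant at its lowest located minimum, in electronic energy at B3LYP-D3(BJ)/def2-SVP in the gas phase. The opening single point brings a barrier that comes to 60.6 kcal/mol above the reactant at its lowest located minimum, in electronic energy at B3LYP/6-31G(d)//B3LYP-D3(BJ)/def2-SVP in the gas phase. A second single point on the same structures returns a barrier that comes to 71.7 kcal/mol above the reactant at its lowest located minimum, in electronic energy at M06-2X/6-31G(d)//B3LYP-D3(BJ)/def2-SVP in the gas phase. The third, on the basis set of the geometry, yields a barrier that comes to 67.6 kcal/mol above the reactant at its lowest located minimum, in electronic energy at PBE0-D3(BJ)/def2-SVP//B3LYP-D3(BJ)/def2-SVP in the gas phase. The same functional on a second basis set arrives at a barrier that comes to 66.1 kcal/mol above the reactant at its lowest located minimum, in electronic energy at PBE0-D3(BJ)/def2-TZVP//B3LYP-D3(BJ)/def2-SVP in the gas phase. The remaining level, on that second basis set, delivers a barrier that comes to 68.2 kcal/mol above the reactant at its lowest located minimum, in electronic energy at ωB97M-V/def2-TZVP//B3LYP-D3(BJ)/def2-SVP in the gas phase.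

Now the two sides of the step, with carbon dioxide and the nitrile imine apart from each other. The level of the geometry assigns a reaction energy of 42.6 kcal/mol between the separate, relaxed molecules of the two sides, in electronic energy at B3LYP-D3(BJ)/def2-SVP in the gas phase. The opening single point brings a reaction energy of 39.7 kcal/mol between the separate, relaxed molecules of the two sides, in electronic energy at B3LYP/6-31G(d)//B3LYP-D3(BJ)/def2-SVP in the gas phase. The second comes out with a reaction energy of 52.0 kcal/mol between the separate, relaxed molecules of the two sides, in electronic energy at M06-2X/6-31G(d)//B3LYP-D3(BJ)/def2-SVP in the gas phase. The third yields a reaction energy of 51.1 kcal/mol between the separate, relaxed molecules of the two sides, in electronic energy at PBE0-D3(BJ)/def2-SVP//B3LYP-D3(BJ)/def2-SVP in the gas phase. The fourth arrives at a reaction energy of 45.5 kcal/mol between the separate, relaxed molecules of the two sides, in electronic energy at PBE0-D3(BJ)/def2-TZVP//B3LYP-D3(BJ)/def2-SVP in the gas phase. The remaining level delivers a reaction energy of 47.1 kcal/mol between the separate, relaxed molecules of the two sides, in electronic energy at ωB97M-V/def2-TZVP//B3LYP-D3(BJ)/def2-SVP in the gas phase.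

The barriers can now be set against the level of the geometry, one single point at a time and in the same order. For the opening single point, with B3LYP-D3(BJ)/def2-SVP as the reference, B3LYP/6-31G(d)//B3LYP-D3(BJ)/def2-SVP moves the barrier, counted from the reactant at its lowest located minimum, by no more than 0.2 kcal/mol, in electronic energy in the gas phase: the two values count as about the same. For the second, with B3LYP-D3(BJ)/def2-SVP as the reference, M06-2X/6-31G(d)//B3LYP-D3(BJ)/def2-SVP gives a barrier, counted from the reactant at its lowest located minimum, that is 11.3 kcal/mol higher, in electronic energy in the gas phase. For the third, with B3LYP-D3(BJ)/def2-SVP as the reference, PBE0-D3(BJ)/def2-SVP//B3LYP-D3(BJ)/def2-SVP gives a barrier, counted from the reactant at its lowest located minimum, that is 7.2 kcal/mol higher, in electronic energy in the gas phase. For the fourth, with B3LYP-D3(BJ)/def2-SVP as the reference, PBE0-D3(BJ)/def2-TZVP//B3LYP-D3(BJ)/def2-SVP gives a barrier, counted from the reactant at its lowest located minimum, that is 5.7 kcal/mol higher, in electronic energy in the gas phase. For the remaining level, with B3LYP-D3(BJ)/def2-SVP as the reference, ωB97M-V/def2-TZVP//B3LYP-D3(BJ)/def2-SVP gives a barrier, counted from the reactant at its lowest located minimum, that is 7.8 kcal/mol higher, in electronic energy in the gas phase.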